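Groups at the reacting atoms, straight from the drawing of the step: `COC(=O)[C:5]1=[CH:2][C@@H:7]2[C@H](c3nccs3)C[C@H:9]1[O:1][C:6]2=O>>COC(=O)[C:5]1=[CH:9]C[C@@H](c2nccs2)[CH:7]=[CH:2]1.O=[C:6]=[O:1]`. As drawn, from left to right, this step is a retro-Diels-Alder loss of carbon dioxide from the bicyclic adduct of a 2-pyrone and an alkene.

C7 and C9 are the bridgeheads of the bicycle, and each carries one hydrogen. C6 is a lactone carbonyl carbon, bonded to C7 on one side and to O1 on the other, and O1 is bonded to C9. C6 and O1 make up one two-atom bridge. The next bridge is the ring alkene, drawn double between C2 and C5: C5 bears the methyl ester and is bonded to C9, while C2 bears one hydrogen and is bonded to C7. The third bridge has two saturated carbons. The one bonded to C7 carries a thiazole ring, attached through the ring carbon between nitrogen and sulfur, and the other is a methylene bonded to C9. Any two bridges, with C7 and C9, close a six-membered ring.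

The product side has two molecules. One is a cyclohexadiene with the ring sequence C5, C9, methylene, thiazole-bearing carbon, C7, C2, and the methyl ester stands on C5. The other is carbon dioxide, with C6 between O1 and the former carbonyl oxygen.

C7-C6 breaks. C9-O1 breaks. No atom takes on a new neighbour. O1-C6 rises to a double bond. C7-C2 rises to a double bond, and so does C5-C9. C2-C5 drops to a single bond. C7 now sits beside the thiazole-bearing carbon as an alkene carbon, and C9 sits beside the methylene as one.

Reaction energies are differences between the separate, relaxed molecules of the two sides; both levels are run on one set of geometries, from B3LYP-D3(BJ)/def2-SVP; electronic energies in the gas phase are used throughout. This step's reaction energy is -2.9 kcal/mol at B3LYP-D3(BJ)/def2-SVP and -2.2 kcal/mol at ωB97M-V/def2-TZVP; the shift is +0.7 kcal/mol. For this class (384 counted steps), the median shift is +1.5 kcal/mol and eight of ten fall between +0.7 kcal/mol and +2.7 kcal/mol; this step, one of those counted, lies at the lower end of that span. As to a further step of the class, the class's rule gives its reaction energy at ωB97M-V/def2-TZVP as the one at B3LYP-D3(BJ)/def2-SVP plus 1.5 kcal/mol; the margin is 1.2 kcal/mol, that span's farthest reach from its median; the margin is on the shift between the two levels alone, not on how accurate either level is. Worked on this step, -2.9 kcal/mol plus 1.5 kcal/mol makes -1.4 kcal/mol, against -2.2 kcal/mol at ωB97M-V/def2-TZVP, a gap of 0.8 kcal/mol, inside the margin.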